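Note to self on this one. The forecaster saw the drawn structures, the bonds that change and what was asked; it saw no number from the calculation. The step as drawn: `c1(c(-c2cccc(Br)c2)[nH][nH]c1=O)Cc1c2c(cccc2)cc[c:1]1[O-:6].[CH3:4][Br:5]>>O=c1[nH][nH]c(c1Cc1[c:1]([O:6][CH3:4])ccc2c1cccc2)-c1cc(Br)ccc1.[Br-:5]`

The change drawn is a substitution of halide by an aryloxide. Reading the drawing: the substrate is the anion on the left, and the bromomethane is its neutral partner. O6 carries the formal negative charge and is bonded to C1 of a naphthalene ring. A methylene group joins that ring system to a five-membered ring with two nitrogen-hydrogen groups. C4 is the methyl carbon, bonded to Br5. O6-C4 forms and C4-Br5 breaks.

The forecaster pictured O6 attacking C4 from the side opposite Br5. It reasoned that an aryloxide would be much weaker than a bare alkoxide because its charge is spread into the naphthalene ring. It argued that this spreading would have to be partly given up as O6 commits to the new bond. The forecaster thought that the nitrogen-hydrogen groups could fold towards the oxygen and hold the charge, which would make O6 less nucleophilic. The forecaster concluded that these penalties should put the barrier above that of a plainer aryloxide. It reasoned that a stabilised nucleophile would give only a moderate driving force. It expected C4-Br5 to be clearly stretched at the saddle point. It also expected O6-C4 to stand well beyond its final length, in a fairly balanced arrangement.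

The source of the coordinates and energies is OrbMol v2, a neural network potential. The zero is the two partners' complex, in gas-phase electronic energy, unless noted. This step has a 10.7 kcal/mol barrier. The blind forecast of 15.0 kcal/mol for the barrier turned out 4.3 kcal/mol too high. The path was traced from a single initial conformer.

Now the saddle point itself. GFN2-xTB supplied both the charges and the Wiberg bond orders. The computation returns O6-C4 with a bond order of 0.34 at the saddle and C4-Br5 with a bond order of 0.57. On the oxygen's bond to the ring, the structure shows C1-O6 with a bond order of 1.31. Around the methyl carbon there is an angle O6-C4-Br5 of 176° in the transition state. For the two partners, the substrate has given up charge at the saddle point, and the bromomethane has taken up charge at the transition state.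

On to the breaking bond. The reactant has C4-Br5 measuring 1.96 Å at the path's start, and the saddle point has C4-Br5 of length 2.35 Å at the saddle. The guess of 2.35 Å for C4-Br5 came out right to the printed digit. For the forming bond, the product has an O6-C4 length of 1.43 Å in the path's last minimum, and the computed saddle point shows O6-C4 at 2.03 Å at the saddle point. The guess of 2.03 Å for O6-C4 came out right to the printed digit. The potential imitates ωB97M-V in def2-TZVPD.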